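The question is which bonds change in the step `COc1ccccc1[N:9]=[N+:8]=[N-:2].C[C:1]#[C:4]Br>>COc1ccccc1-[n:9]1[n:8][n:2][c:4](Br)[c:1]1C`, and how high its barrier stands.

Answer: in the azide `COc1ccccc1[N:9]=[N+:8]=[N-:2]`, a chain of three nitrogens is attached to a benzene ring through N9, and a methoxy group stands on the ring carbon next to the one bearing N9. N8, in the middle of the chain, carries the formal positive charge, and the end atom N2 carries the formal negative charge. In the alkyne `C[C:1]#[C:4]Br`, the triple bond joins C1, which bears a methyl group, to C4, which bears the bromine. Neither alkyne carbon carries a hydrogen.

The product `COc1ccccc1-[n:9]1[n:8][n:2][c:4](Br)[c:1]1C` carries a five-membered ring of three nitrogens and two carbons. Reading that ring atom by atom gives the connections. The benzene ring remains on N9, and N9 is now bonded to C1, so the methyl group stands on the ring carbon next to N9. The bromine remains on C4, and C4 is now bonded to N2. The azide therefore adds across the alkyne through its two end atoms, N9 and N2, and N8 remains between them. The drawn product has the orientation in which the nitrogen bearing the benzene ring is bonded to the carbon bearing the methyl group.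

No atom leaves in this step. N9-C1 and N2-C4 both form in the same step. N9-N8 and N8-N2 are each drawn as a double bond in the azide and as a ring bond in the product. C1-C4 is drawn as a triple bond in the alkyne and as a ring bond in the product. The methoxy group, the methyl group and the bromine stay attached as drawn.

No structure was relaxed in a solvent: each number there rests on single points at the gas-phase geometries and is set against the gas phase; energies are electronic, at B3LYP-D3(BJ)/def2-SVP, the barrier counted from the complex of the two partners; 0.5 kcal/mol or less counts as about the same. For the addition of the azide to the alkyne, the calculation finds a barrier of 23.8 kcal/mol in the gas phase. Acetonitrile lowers the barrier by 0.9 kcal/mol in the conductor-like model and lowers it by 1.9 kcal/mol in SMD. Toluene lowers the barrier by 0.4 kcal/mol in the conductor-like model and lowers it by 1.7 kcal/mol in SMD: the first counts as about the same as in the gas phase. Between the two solvents in the conductor-like model the barrier differs by 0.5 kcal/mol, which counts as about the same. The charges are IAO charges. The labelled atoms are N9, N8 and N2 of the azide chain and C1 and C4 of the alkyne; N9-C1 and N2-C4 are the new bonds at them, and N9-N8, N8-N2 and C1-C4 become ring bonds of the product. At the transition state the labelled atoms bear 0.25 e less charge, signs aside, than at the reactant end of the path. In every 100 steps computed alike whose labelled atoms bear over 0.10 e less charge, signs aside, at the transition state, acetonitrile in the conductor-like model lowers the barrier in 30, raises it in 35 and leaves it about the same in 35: this step belongs to the 30 with the lower barrier; in SMD acetonitrile lowers this step's barrier.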